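Let us start with what all four paths share. The same two molecules stand on the board each time: the dipole `CC/[CH:7]=[N+:4](/C)[CH2-:9]` and the alkene `C/[CH:8]=[CH:2]\CC#N`. In the dipole, N4 is the middle atom, with the formal positive charge and a methyl group. C7 is one end and carries an ethyl group. C9 is the other end, a methylene end with the formal negative charge. In the alkene, C8 carries a methyl group, and C2 carries a side chain that ends in the cyano group. Every path joins the two ends of the dipole to the two ends of the double bond. Two new carbon-carbon bonds form, C7-N4 drops to a single bond, and C8-C2 drops to a single bond. Each drawn product has a ring of five atoms that holds N4.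

Now the fork, and it has two branches in it. One pairing makes C7-C8 and C9-C2 the new bonds, and path 1 and path 2 belong to it. The other pairing makes C7-C2 and C9-C8 the new bonds, and path 3 and path 4 belong to it. Within a pairing the two paths go by name: path 1 and path 3 are endo, path 2 and path 4 are exo. We write the four products side by side: `CC[C@H]1[C@H](C)[C@H](CC#N)CN1C` for path 1, `CC[C@H]1[C@@H](CC#N)[C@@H](C)CN1C` for path 4, `CC[C@H]1[C@H](CC#N)[C@H](C)CN1C` for path 3 and `CC[C@@H]1[C@H](C)[C@H](CC#N)CN1C` for path 2.

That leaves us three questions on the board. How far have the new bonds come at each transition state? How high is each barrier? And does the pairing or the name go with any gap between the barriers?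

Before we follow any path we fix what bond change means here: bond orders are Wiberg bond orders in the IAO basis, at B3LYP-D3(BJ)/def2-SVP.

We take path 1 now, the endo route with C7-C8 and C9-C2 as new bonds. C7-C8 at the transition state of path 1, 2.38 Å, is shorter than C9-C2, 2.53 Å. C7-C8 stands at 26% of its change in bond order at the transition state of path 1, and C9-C2 stands at 23% of its change in bond order. For the energy scale, unless something else is named, an energy here is an electronic energy at ωB97M-V/def2-TZVP on geometries from B3LYP-D3(BJ)/def2-SVP in the gas phase and a barrier is counted from the separated molecules. In the calculation, path 1 has a barrier of 1.0 kcal/mol in electronic energy above the separated molecules at ωB97M-V/def2-TZVP//B3LYP-D3(BJ)/def2-SVP in the gas phase on path 1. The step as a whole shows a reaction energy on path 1 of -72.0 kcal/mol in electronic energy between the separate, relaxed molecules of the two sides at ωB97M-V/def2-TZVP//B3LYP-D3(BJ)/def2-SVP in the gas phase.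

Then comes path 4, the exo route with C7-C2 and C9-C8 as new bonds. C7-C2 at the transition state of path 4, 2.52 Å, is longer than C9-C8, 2.45 Å. C7-C2 stands at 23% of its change in bond order at the transition state of path 4, and C9-C8 stands at 25% of its change in bond order. Path 4 has a barrier of -0.2 kcal/mol in electronic energy above the separated molecules at ωB97M-V/def2-TZVP//B3LYP-D3(BJ)/def2-SVP in the gas phase on path 4. The step as a whole shows a reaction energy on path 4 of -70.8 kcal/mol in electronic energy between the separate, relaxed molecules of the two sides at ωB97M-V/def2-TZVP//B3LYP-D3(BJ)/def2-SVP in the gas phase.

Path 3 keeps that pairing and goes by endo. C7-C2 at the transition state of path 3, 2.48 Å, is longer than C9-C8, 2.43 Å. C7-C2 stands at 24% of its change in bond order at the transition state of path 3, and C9-C8 stands at 26% of its change in bond order. Path 3 has a barrier of 0.7 kcal/mol in electronic energy above the separated molecules at ωB97M-V/def2-TZVP//B3LYP-D3(BJ)/def2-SVP in the gas phase on path 3. The step as a whole shows a reaction energy on path 3 of -72.9 kcal/mol in electronic energy between the separate, relaxed molecules of the two sides at ωB97M-V/def2-TZVP//B3LYP-D3(BJ)/def2-SVP in the gas phase.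

Path 2 returns to the pairing of path 1 and goes by exo. C7-C8 at the transition state of path 2, 2.49 Å, and C9-C2, 2.51 Å, are about the same. C7-C8 stands at 23% of its change in bond order at the transition state of path 2, and C9-C2 stands at 23% of its change in bond order. Path 2 has a barrier of 0.6 kcal/mol in electronic energy above the separated molecules at ωB97M-V/def2-TZVP//B3LYP-D3(BJ)/def2-SVP in the gas phase on path 2. The step as a whole shows a reaction energy on path 2 of -71.8 kcal/mol in electronic energy between the separate, relaxed molecules of the two sides at ωB97M-V/def2-TZVP//B3LYP-D3(BJ)/def2-SVP in the gas phase.

Let us put the barriers side by side, one pair at a time. We set path 2 beside path 4: the barrier in electronic energy above the separated molecules at ωB97M-V/def2-TZVP//B3LYP-D3(BJ)/def2-SVP in the gas phase of path 2 and that of path 4 lie 0.8 kcal/mol apart, which counts as about the same, and path 4 and path 2 lie too close to name a winner. Now path 3 beside path 4: the barrier in electronic energy above the separated molecules at ωB97M-V/def2-TZVP//B3LYP-D3(BJ)/def2-SVP in the gas phase of path 4 and that of path 3 lie 0.9 kcal/mol apart, which counts as about the same. Next we look at the two endo paths: the barrier in electronic energy above the separated molecules at ωB97M-V/def2-TZVP//B3LYP-D3(BJ)/def2-SVP in the gas phase on path 3, 0.7 kcal/mol, and that on path 1, 1.0 kcal/mol, are about the same. Then path 1 beside path 4: the barrier in electronic energy above the separated molecules at ωB97M-V/def2-TZVP//B3LYP-D3(BJ)/def2-SVP in the gas phase on path 1, 1.0 kcal/mol, is higher than that on path 4, -0.2 kcal/mol. Across all four we have a range of 1.2 kcal/mol between the lowest and the highest value of the barrier in electronic energy above the separated molecules at ωB97M-V/def2-TZVP//B3LYP-D3(BJ)/def2-SVP in the gas phase in the series.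

Back to the transition states, one path at a time. Does one new bond run ahead of the other inside a path? At the transition state of path 1, C7-C8 and C9-C2 are about equally far along. C9-C8 and C7-C2 are about equally far along at the transition state of path 4. C9-C8 and C7-C2 are about equally far along at the transition state of path 3. C7-C8 and C9-C2 are about equally far along at the transition state of path 2. And where do these structures stand on the way from the two molecules to the ring? The transition state is early in all four paths.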